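Let us put on the board what the forecaster could see: the two structures, the bonds that change and what was asked, with no number of the calculation. It could see no energy and no distance at the transition state. Here is the step: `OC[C@@H]1C=C[C@H](c2scc3c([S@:6]([CH2:9][CH:5]=[CH2:2])=[O:1])ncnc23)O1>>[CH:5](=[CH2:9])[CH2:2][O:1][S:6]c1ncnc2c([C@@H]3O[C@H](CO)C=C3)scc21`. Read left to right, the step is a [2,3]-sigmatropic shift of an allyl sulfoxide.

Let us read the left side. S6 stands on a carbon of a pyrimidine ring, and that ring is fused to a thiophene. The thiophene bears a five-membered oxygen ring with a hydroxymethyl group. S6 carries O1 and the three-carbon chain C9, C5, C2, with the double bond between C5 and C2. On the right, O1 sits between S6 and C2, and the double bond lies between C5 and C9. So C2-O1 forms and C9-S6 breaks, while C2-C5 turns into a single bond and C5-C9 turns into a double bond. S6-O1 turns into a single bond.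

The forecaster reasoned that the bond from sulfur to C9 would be weak. It thought the sulfoxide oxygen would be nucleophilic, so it expected an easy shift. It argued that the pyrimidine ring would stabilize the sulfur and the partial negative charge on it at the transition state. It expected the same ring to weaken C9-S6 slightly, so it guessed a small reduction of the barrier against simple allyl aryl sulfoxides. For the geometry, the forecaster pictured a somewhat product-like transition state. It expected C9-S6 to be strongly stretched there, and it expected C2-O1 to be long but advanced.

Now we turn to the calculation. The origin of both energies and geometries is OrbMol v2 (a neural network potential). The measure is gas-phase electronic energy, from the path's first minimum, where nothing else is named. The reactant faces a 19.9 kcal/mol barrier; the blind guess of 18.0 kcal/mol for the barrier turned out 1.9 kcal/mol too low. The calculation also has a reaction energy of -7.5 kcal/mol, from the first minimum to the last. The path was traced from a single initial conformer.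

Next we look at the geometry of the saddle point. Wiberg bond orders are those of GFN2-xTB. The transition state shows C2-O1 with a bond order of 0.28 at the saddle beside C9-S6 with a bond order of 0.39. Around them stand S6-O1 with a bond order of 1.66, C5-C9 with a bond order of 1.45 and C2-C5 with a bond order of 1.50.

Now the bond that breaks. The reactant has a C9-S6 separation of 1.84 Å in the path's first minimum, and the saddle point has C9-S6 measuring 2.39 Å in the transition structure. The forecast of 2.35 Å for C9-S6 was 0.04 Å too short.

Next comes the bond that forms. The product has a C2-O1 distance of 1.45 Å at the end of the path, and the transition state has C2-O1 of length 2.08 Å in the transition structure. The forecast of 2.12 Å for C2-O1 lay 0.04 Å too long. The potential imitates ωB97M-V with def2-TZVPD. The energy of the saddle point was lowered by three tenths of a kcal/mol, to agree with DFT on related steps. The gas-phase reaction energy does not settle the direction: in solution an allylic sulfoxide is usually more stable than its sulfenate, though less so with an electron-poor ring on sulfur.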